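Notes to self on this step. Both partners carry an acetyl group on a reacting carbon, and the reaction as drawn is `CC(=O)/[CH:3]=[N+:5](/C)[O-:4].CC(=O)[C:9]#[CH:2]>>CC(=O)[C@H:3]1[N:5](C)[O:4][CH:2]=[C:9]1C(C)=O`. The step drawn here, read from left to right, is a 1,3-dipolar cycloaddition of a nitrone to an alkyne.

The nitrone is the left-hand molecule. C3 carries an acetyl group and one hydrogen and is double-bonded to N5. N5 bears the formal plus charge, a methyl group and O4, and O4 bears the formal minus charge and no substituent. The chain C3, N5, O4 is the three-atom part of the step, with groups on C3 and N5 only.

The alkyne is the right-hand molecule, and it is a terminal one. C2 bears one hydrogen and nothing else, C9 bears the second acetyl group, and a triple bond joins the two.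

As drawn, the two acetyl-bearing carbons end up bonded to each other: C3-C9 forms between them. O4-C2 forms between the oxygen and the terminal carbon. Two bonds form in this step. C3-N5 drops to a single bond, and C9-C2 becomes a double bond. The nitrogen-oxygen link is drawn single on both sides of the arrow.

The product has a new ring of five atoms, running C3, N5, O4, C2, C9, with one carbon-carbon double bond in it and no formal charges. C3 is now a stereocentre, drawn in one configuration, and bears its acetyl group and hydrogen. C9 bears the other acetyl group, and C2 its hydrogen and the new bond to O4.

Electronic energies in the gas phase, barriers from the separated molecules; both levels on geometries from B3LYP-D3(BJ)/def2-SVP. At M06-2X/def2-TZVP this step's barrier is 7.7 kcal/mol, at ωB97M-V/def2-TZVP 6.7 kcal/mol: a move by -1.0 kcal/mol. Its class, 194 steps computed alike, has a median of -1.2 kcal/mol for that change, with eight of ten from -1.9 kcal/mol to -0.8 kcal/mol: this step lies inside that span. A next step of this class computed alike: its barrier at M06-2X/def2-TZVP plus the class's median, give or take 0.7 kcal/mol, is what to expect at ωB97M-V/def2-TZVP: it held in eight of ten or more of these steps. On this step itself 7.7 kcal/mol with the median added gives 6.5 kcal/mol, 0.2 kcal/mol from the 6.7 kcal/mol at ωB97M-V/def2-TZVP: within that allowance.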